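At the reactant end of the path the two molecules stand separate, every bond still as drawn on the left of the step: `C=CC/[N+:5]([O-:1])=[CH:9]/c1ccccc1.[CH:7]#[CH:6]>>C=CC[N:5]1[O:1][CH:6]=[CH:7][C@@H:9]1c1ccccc1`.

As drawn, from left to right, this step is a 1,3-dipolar cycloaddition of a nitrone to an alkyne.

Take the nitrone `C=CC/[N+:5]([O-:1])=[CH:9]/c1ccccc1` atom by atom. N5 carries a formal positive charge and O1 a formal negative one, and the two atoms are joined to each other. N5 is also doubly bonded to C9, and it bears the allyl group, a chain with a terminal double bond of its own that stays as it is in the drawn change. C9 bears one hydrogen and the phenyl ring. The partner `[CH:7]#[CH:6]` is the plain alkyne: C7 and C6 are joined by a triple bond, and each carries one hydrogen.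

Now the right-hand side, `C=CC[N:5]1[O:1][CH:6]=[CH:7][C@@H:9]1c1ccccc1`. This molecule holds a ring of five atoms. The ring runs from N5 to O1, on to C6, C7 and C9, and back to N5. Two bonds form: C9-C7 and O1-C6. The new bonds link O1 and C9, the outer atoms of the three-atom unit of the nitrone, to the two carbons of the alkyne. C9-N5 drops to a single bond. C7-C6, triple on the left, is drawn double on the right. The formal charges on N5 and O1 are gone from the drawing, and C9 has become a stereocentre, with four different groups around it.

Here the level is B3LYP-D3(BJ)/def2-SVP in the gas phase, energies are told in electronic energy and a barrier is measured from the complex of the two partners, save where something else is named. Further, by bond order is meant the Wiberg bond order in the IAO basis, by charge the IAO charge. How far apart are C9 and C7, and O1 and C6, close to the start of the stretch in which the bonds change? At 4% of the stretch of the path in which the bonds change, the electronic energy at B3LYP-D3(BJ)/def2-SVP in the gas phase is 9.3 kcal/mol above the complex of the two partners, with C9-C7 at 2.62 Å (bond order 0.06), O1-C6 at 2.42 Å (0.08).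

Where does the transition state lie? The transition state lies at 40% of the stretch of the path in which the bonds change.

How far have the bond changes come at that saddle point? Judged by how far the bond changes have come at the transition state, 32% on average (under 40% early, over 60% late), the transition state is early; the per cent of the stretch says where it lies on the way, which is another measure. Along the path the bonds change in one stage.

How high is the climb to the transition state? The climb comes out as a barrier of 18.5 kcal/mol in electronic energy above the complex of the two partners at B3LYP-D3(BJ)/def2-SVP in the gas phase. Beside it stands a barrier of 20.4 kcal/mol in electronic energy above the complex of the two partners at ωB97M-V/def2-TZVP//B3LYP-D3(BJ)/def2-SVP in the gas phase.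

How long are C9-C7 and O1-C6 near the close of the stretch, and what bond orders do they carry? At 97% of the stretch of the path in which the bonds change, the electronic energy at B3LYP-D3(BJ)/def2-SVP in the gas phase is 30.4 kcal/mol below the complex of the two partners, with C9-C7 at 1.59 Å (bond order 0.94), O1-C6 at 1.44 Å (1.00). From the point at 97% of that stretch the energy has 7.6 kcal/mol yet to fall to the minimum at the product end of the path. In the calculation the step has a reaction energy of -38.0 kcal/mol in electronic energy between the minima at the two ends of the path at B3LYP-D3(BJ)/def2-SVP in the gas phase.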